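Let us begin with what the forecaster had in front of it: two structures, the list of bonds that change, the level, the medium and the question. It had no number of the calculation, no energy, no length, no charge. So we stand where it stood and draw the step on the board: `Brc1ccc(/[CH:6]=[S+:1]/[O-:4])cc1.CS[CH:3]=[CH2:8]>>CS[C@H:3]1[O:4][S:1][C@H:6](c2ccc(Br)cc2)[CH2:8]1`.

The step drawn here, read from left to right, is a 1,3-dipolar cycloaddition of a sulfine (a thiocarbonyl oxide) to an alkene.

Partner A is `[O-:4]/[S+:1]=[CH:6]/c1ccc(Br)cc1`, which bears S1, O4 and C6, and partner B is `[CH2:8]=[CH:3]SC`, which bears C3 and C8.

Let us read the drawing slowly. C6 carries the bromophenyl ring and is doubly bonded to S1, and S1 carries O4, drawn with a negative charge against the positive charge on sulfur. In partner B the methylthio group stands on C3, and C8 is the bare methylene end of the double bond. Two bonds form, C6-C8 and O4-C3, and the product closes a ring of five atoms: O4, S1, C6, C8 and C3. C6-S1 drops to a single bond, and C8-C3 drops to a single bond.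

From here the forecaster reasoned that the methylthio group should make the alkene electron-rich and polarized. It reasoned that C8 would be the nucleophilic end and that C6 would be the electrophilic end of the sulfine. The forecaster expected C8 to attack C6 first and most, and it expected O4 to close onto C3 later. So the C6-C8 distance should already be fairly short at the transition state, while the O4-C3 distance should be noticeably longer. The forecaster inferred a barrier from the pairing of a reactive, low-lying sulfine with an electron-rich alkene. The forecaster concluded that long forming bonds and an aryl ring still little reorganized should put the transition state early.

Now we open the calculation. It follows the exo approach, and the reacting atoms form a ring of five atoms at the transition state. Take the bond between the two carbons. The optimised structure has a C6-C8 distance of 2.05 Å at the transition state. The forecast of 2.20 Å for C6-C8 was 0.15 Å too long, which counts as a hit. Now the oxygen end, which comes in with an O4-C3 distance of 2.40 Å. The forecast of 2.50 Å for O4-C3 was 0.10 Å too long, which counts as a hit. For scale we write beside these two a C6-C8 distance of 1.54 Å at the product end of the path and an O4-C3 distance of 1.41 Å.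

Next come the bonds themselves, and a word on terms: by bond order is meant the Wiberg bond order in the IAO basis, by charge the IAO charge, at B3LYP-D3(BJ)/def2-SVP. The two new bonds stand at C6-C8 with a bond order of 0.47 at the transition state and O4-C3 with a bond order of 0.23. The bonds of the drawn framework answer with C6-S1 with a bond order of 1.20, C8-C3 with a bond order of 1.45 and O4-S1 with a bond order of 1.13. How much of the journey is that? C6-C8 has made 48% of its change in bond order, and O4-C3 has made 22% of its change in bond order. On average the two forming bonds stand at 35% of their change in bond order. The blind forecast that the transition state would be early holds: this is an early transition state.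

Charge comes next. Partner B has given up 0.20 e of charge at the transition state, and partner A has taken up 0.20 e of charge at the transition state.

To go on to energies we fix the convention: energies are given in electronic energy at ωB97M-V/def2-TZVP//B3LYP-D3(BJ)/def2-SVP in the gas phase, unless something else is named, and a barrier is counted from the separated molecules. We set the frontier orbitals side by side on the board. Partner B offers the HOMO of partner B at -5.8 eV at B3LYP-D3(BJ)/def2-SVP, and partner A offers the LUMO of partner A at -2.8 eV at B3LYP-D3(BJ)/def2-SVP. The other pairing has the HOMO of partner A at -6.3 eV at B3LYP-D3(BJ)/def2-SVP and the LUMO of partner B at 0.1 eV at B3LYP-D3(BJ)/def2-SVP. The gap from the HOMO of partner A to the LUMO of partner B at B3LYP-D3(BJ)/def2-SVP, 6.4 eV, is larger than the gap from the HOMO of partner B to the LUMO of partner A at B3LYP-D3(BJ)/def2-SVP, 3.0 eV.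

What does it cost to bend the two partners into the shapes they take on the way up? The electronic distortion energy of partner A at B3LYP-D3(BJ)/def2-SVP in the gas phase, 13.1 kcal/mol, is larger than that of partner B, 7.2 kcal/mol. Against that bill we set an electronic interaction energy of -18.5 kcal/mol between the two distorted partners at the transition state at B3LYP-D3(BJ)/def2-SVP in the gas phase. For the whole step we write down a reaction energy in electronic energy between the separate, relaxed molecules of the two sides at ωB97M-V/def2-TZVP//B3LYP-D3(BJ)/def2-SVP in the gas phase that comes to -37.6 kcal/mol.

That leaves the climb itself, and here the calculation gives a barrier of 11.8 kcal/mol in electronic energy above the separated molecules at ωB97M-V/def2-TZVP//B3LYP-D3(BJ)/def2-SVP in the gas phase. The blind forecast of 16.0 kcal/mol for the barrier in electronic energy above the separated molecules at ωB97M-V/def2-TZVP//B3LYP-D3(BJ)/def2-SVP in the gas phase was 4.2 kcal/mol too high.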